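`CC(C)O[C:1](=[O:8])[CH:7]=[C:9]=[O:5].[CH:10]#[CH:6]`

Notes on the ketene step. C1 carries the isopropoxy group and the carbonyl oxygen O8, and C1 is joined through C7 to C9, the central ketene carbon, which holds O5. C7 has one hydrogen. The other partner is plain acetylene, C10 and C6, with one hydrogen on each carbon.

As drawn: `CC(C)O[C:1](=[O:8])[CH:7]=[C:9]=[O:5].[CH:10]#[CH:6]>>CC(C)O[c:1]1[o:8][cH:10][cH:6][c:9](=[O:5])[cH:7]1`. Two bonds form, O8-C10 and C9-C6. The ring in the drawn product has six atoms. O8 ends up in the ring, O5 stays on C9 as the ketone oxygen, and the isopropoxy group stays on C1.

The step drawn here, read from left to right, is a [4+2] cycloaddition of an alpha-oxoketene with an alkyne to a 4H-pyran-4-one.

The forecaster reasoned that C9 would be strongly electrophilic because it bore two cumulated double bonds and sat next to the ester. The forecaster reasoned that the isopropoxy group would feed electron density into the ester and enhance the reactivity of O8. Acetylene was thought to offer no preferred end, so its pi bond should be attacked at the most electrophilic site. The forecaster expected C9-C6 to change before O8-C10. The forecaster reasoned that acetylene could not stabilize a developing positive charge, so it expected one stage through one transition state. The forecaster argued that acetylene was a poor partner and that its linear geometry would have to bend toward the ketene at a real cost in energy. The forecaster judged that the gain from forming the conjugated ring would pull the transition state to a central position.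

Now the path. The level is B3LYP-D3(BJ)/def2-SVP in the gas phase and the energies are given in electronic energy, unless something else is named; a barrier is counted from the complex of the two partners. For the bonds, the bond orders are of Wiberg's kind, in the IAO basis.

Where does the transition state lie? The transition state lies at 34% of the stretch of the path in which the bonds change. The atoms to watch are O8, C10, C9 and C6: 34% into the stretch of the path in which the bonds change, the electronic energy at B3LYP-D3(BJ)/def2-SVP in the gas phase stands at 21.8 kcal/mol above the complex of the two partners; O8-C10 is 2.17 Å long (bond order 0.19), C9-C6 is 2.08 Å long (0.34).

The climb to this saddle point comes out as a 28.7 kcal/mol barrier in electronic energy above the complex of the two partners at ωB97M-V/def2-TZVP//B3LYP-D3(BJ)/def2-SVP in the gas phase. On the path's own geometries the calculation has a 21.8 kcal/mol barrier in electronic energy above the complex of the two partners at B3LYP-D3(BJ)/def2-SVP in the gas phase. The blind forecast of 24.0 kcal/mol for the barrier in electronic energy above the complex of the two partners at B3LYP-D3(BJ)/def2-SVP in the gas phase was 2.2 kcal/mol too high.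

The blind forecast that the transition state would be central does not hold: judged by how far the bond changes have come at the transition state, 25% on average (under 40% early, over 60% late), the transition state is early; the per cent of the stretch says where it lies on the way, which is another measure. On the shape of the path, the blind forecast that the path would run in one stage holds: along the path the bonds change in one stage.

Do the two new bonds change together or one after the other? The forecast that C9-C6 would change before O8-C10 along the path has the numbers leaning its way: they put C9-C6 ahead at the transition state, though not by enough on every measure for a firm call.

Then O8-C10 and C9-C6 again: 96% into the stretch of the path in which the bonds change, the electronic energy at B3LYP-D3(BJ)/def2-SVP in the gas phase stands at 31.5 kcal/mol below the complex of the two partners; O8-C10 is 1.52 Å long (bond order 0.94), C9-C6 is 1.53 Å long (1.00).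

At 96% of that stretch the path is not yet at its end: the energy there lies 13.3 kcal/mol above the minimum at the product end of the path. The calculation gives a reaction energy of -44.8 kcal/mol in electronic energy between the minima at the two ends of the path at B3LYP-D3(BJ)/def2-SVP in the gas phase.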